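`C1CC[C:3]([N+:6](=[O:1])[O-:5])([CH:4]2CCC2)CC1`

Show me the bonds first. H4-O5 has to form, H4-C4 has to break and C3-N6 has to break. That is only a claim until the structures are on the table: `C1CC[C:3]([N+:6](=[O:1])[O-:5])([CH:4]2CCC2)CC1>>[O:1]=[N:6][OH:5].C1CC[C:3](=[C:4]2CCC2)CC1`. As drawn, from left to right, this step is a five-centre loss of nitrous acid from a nitroalkane.

Read the drawing slowly. The reactant holds a six-membered ring and a four-membered ring, linked by one carbon-carbon bond. C3 bears N6, and N6 bears O1 and O5. O5 carries the formal negative charge and N6 the formal positive one. C4 bears H4 and stands next to C3. So H4, C4, C3, N6 and O5 stand in a chain, bonded in that order, and H4 has to reach O5 at the other end of it. O1 and O5 both sit on N6, yet in the drawing O5 alone takes up H4. The right side shows two molecules: nitrous acid, and a hydrocarbon with both rings in place. There C4-C3 rises to a double bond.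

The drawing gives the two ends of the step. What do the figures between them mean? What follows is electronic energy at B3LYP-D3(BJ)/def2-SVP in the gas phase, with each barrier counted from the minimum at the reactant end of the path, wherever nothing else is named. The bond orders are of Wiberg's kind, in the IAO basis.

Take the three drawn bonds, H4-O5, H4-C4 and C3-N6, and trust only their lengths: what do they measure partway along? The point at 49% of the stretch of the path in which the bonds change has an electronic energy at B3LYP-D3(BJ)/def2-SVP in the gas phase of 26.8 kcal/mol above the minimum at the reactant end of the path, with 1.75 Å for H4-O5 (bond order 0.08), 1.10 Å for H4-C4 (0.81), 2.07 Å for C3-N6 (0.48).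

Where, then, does the transition state lie? The transition state lies at 86% of the stretch of the path in which the bonds change. What do H4-O5, H4-C4 and C3-N6 measure at that spot? The point at 86% of the stretch of the path in which the bonds change has an electronic energy at B3LYP-D3(BJ)/def2-SVP in the gas phase of 40.0 kcal/mol above the minimum at the reactant end of the path, with 1.33 Å for H4-O5 (bond order 0.36), 1.29 Å for H4-C4 (0.47), 2.38 Å for C3-N6 (0.16).

How much does the climb to that spot cost, and does a second level of theory say the same? The calculation finds a 40.0 kcal/mol barrier at B3LYP-D3(BJ)/def2-SVP in the gas phase, in electronic energy, above the minimum at the reactant end of the path, and beside it stands a 43.8 kcal/mol barrier at ωB97M-V/def2-TZVP//B3LYP-D3(BJ)/def2-SVP in the gas phase, in electronic energy, above the minimum at the reactant end of the path.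

How far have H4-O5, H4-C4 and C3-N6 come at the transition state, judged by bond order alone? The three forming and breaking bonds have made 60% of their change in bond order at the transition state, on average: by that measure (under 40% early, over 60% late) it is central; where it lies on the way, in per cent of the stretch, is another measure. Is C3-N6 out in front of H4-O5? At the transition state, H4-O5 is less advanced than C3-N6. And against H4-C4? At the transition state, C3-N6 is further along than H4-C4.

Do the two bonds at H4 move one after the other? Along the path H4-C4 and H4-O5 change together. Where does each of them reach its midpoint? H4-C4 has made half of its change by 85% of the stretch of the path in which the bonds change, and H4-O5 has made half of its change by 86% of that stretch. And C3-N6? C3-N6 has made half of its change by 59% of that stretch. The path runs in one stage.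

Past the transition state, which atom holds H4? The point at 98% of the stretch of the path in which the bonds change has an electronic energy at B3LYP-D3(BJ)/def2-SVP in the gas phase of 29.9 kcal/mol above the minimum at the reactant end of the path, with 1.01 Å for H4-O5 (bond order 0.72), 1.73 Å for H4-C4 (0.10), 2.43 Å for C3-N6 (0.04).

The point at 98% of that stretch is not the path's end: its energy stands 15.4 kcal/mol above the minimum at the product end of the path. The step has a reaction energy of 14.5 kcal/mol at B3LYP-D3(BJ)/def2-SVP in the gas phase, in electronic energy, between the minima at the two ends of the path.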